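Notes to self on this one. The forecaster could see the structures, the bonds that change, the level, the medium and the question asked, and it could see no number from the calculation. The reaction as drawn is `CC(C)(C)[O-:9].C[C@@H]1[CH2:6][O:2]1>>C[C@H]([CH2:6][O:9]C(C)(C)C)[O-:2]`. As drawn, from left to right, this step is a ring opening of an epoxide by an anionic nucleophile. Partner A is `CC(C)(C)[O-:9]`, which bears O9, and partner B is `C[C@@H]1[CH2:6][O:2]1`, which bears O2 and C6. Partner B has a three-membered ring, and one ring carbon bears a methyl group. The other ring carbon is the methylene C6, and O2 is the ring oxygen. Partner A bears its formal negative charge on O9, and O9 is joined to a carbon with three methyl groups. O9-C6 forms and C6-O2 breaks, and the product `C[C@@H]([O-:2])[CH2:6][O:9]C(C)(C)C` carries the formal charge on O2.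

First the forecast. The forecaster reasoned that O9 would be strongly basic and a good nucleophile. It reasoned that the three methyl groups near O9 would hamper the approach to C6 and push the barrier up somewhat. It thought the methyl group on the neighbouring ring carbon would do little to C6 electronically. It also thought that the medium would stabilise the anion in the reactant state and raise the barrier. The forecaster guessed a value for the barrier in enthalpy from these points.

For the geometry, the forecaster pictured a backside displacement at C6 with a rather open approach of O9. It reasoned that opening the ring should release a moderate amount of energy, so the transition state should sit roughly in the middle of the path. It expected O9-C6 to be stretched beyond a normal single bond at the transition state. It expected C6-O2 to be elongated from its ring value. It concluded that the two bonds would change in balance and that the transition state would be central.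

Now the calculation. Here along the path the bonds change in one stage. How far apart are O9 and C6 at the top of the path? For scale, the calculation has O9-C6 at 1.43 Å at the product end of the path. The optimised saddle point has O9-C6 at 2.18 Å at the transition state. The forecast of 2.02 Å for O9-C6 is 0.16 Å shorter than the calculated value.

What does the ring bond look like at that point? Its starting value is C6-O2 at 1.44 Å at the reactant end of the path. The saddle point has C6-O2 at 1.78 Å at the transition state. On the breaking bond, the forecast of 1.90 Å for C6-O2 is 0.12 Å longer than the calculated value and counts as a hit.

Lengths alone are awkward for judging position, so bond orders come next. Here by bond order is meant the Wiberg bond order in the IAO basis, by charge the IAO charge, at B3LYP-D3(BJ)/ma-def2-SVP (with p functions on hydrogen). The saddle point carries an O9-C6 bond order of 0.26 at the transition state and a C6-O2 bond order of 0.59. On the new bond, O9-C6 has covered 28% of the way to its product bond order. For the ring bond, C6-O2 has covered 40% of the way to its product bond order. Taking the pair, the two forming and breaking bonds have made 34% of their change in bond order on average. The blind forecast that the transition state would be central does not hold: the saddle point is early.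

Charges are worth a look too, each atom beside its own starting value. The calculation has O9 with a charge of -1.02 e at the reactant end of the path and O9 with a charge of -0.85 e at the transition state. The ring oxygen goes with O2 with a charge of -0.48 e at the reactant end of the path and O2 with a charge of -0.70 e at the transition state.

Energies are the last topic. Energies are given in enthalpy at ωB97M-V/def2-TZVP//B3LYP-D3(BJ)/ma-def2-SVP (with p functions on hydrogen) in a conductor-like polarizable continuum model of methanol, unless something else is named, and a barrier is counted from the separated molecules; the geometries were optimised in that medium too. Frontier orbitals come up for a start: the gap from the HOMO of partner B to the LUMO of partner A at B3LYP-D3(BJ)/ma-def2-SVP (with p functions on hydrogen), 8.0 eV, is larger than the gap from the HOMO of partner A to the LUMO of partner B at B3LYP-D3(BJ)/ma-def2-SVP (with p functions on hydrogen), 5.3 eV. What does it cost to bring each partner into its saddle-point shape? On that question, the electronic distortion energy of partner B at B3LYP-D3(BJ)/ma-def2-SVP (with p functions on hydrogen) in a conductor-like polarizable continuum model of methanol, 17.8 kcal/mol, is larger than that of partner A, 0.2 kcal/mol. On the other side of the ledger stands an electronic interaction energy of -6.6 kcal/mol between the two distorted partners at the transition state at B3LYP-D3(BJ)/ma-def2-SVP (with p functions on hydrogen) in a conductor-like polarizable continuum model of methanol. Between the two ends of the step the calculation places a -24.4 kcal/mol reaction energy in enthalpy between the separate, relaxed molecules of the two sides at ωB97M-V/def2-TZVP//B3LYP-D3(BJ)/ma-def2-SVP (with p functions on hydrogen) in a conductor-like polarizable continuum model of methanol.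

How high is the climb? The electronic profile has an 11.3 kcal/mol barrier in electronic energy above the separated molecules at B3LYP-D3(BJ)/ma-def2-SVP (with p functions on hydrogen) in a conductor-like polarizable continuum model of methanol. The number to remember is a 12.7 kcal/mol barrier in enthalpy above the separated molecules at ωB97M-V/def2-TZVP//B3LYP-D3(BJ)/ma-def2-SVP (with p functions on hydrogen) in a conductor-like polarizable continuum model of methanol. The blind forecast of 17.0 kcal/mol for the barrier in enthalpy above the separated molecules at ωB97M-V/def2-TZVP//B3LYP-D3(BJ)/ma-def2-SVP (with p functions on hydrogen) in a conductor-like polarizable continuum model of methanol lies 4.3 kcal/mol over the calculated value.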